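The bonds to be made and broken are those between the labelled atoms of `Br[C:8]#[N+:4][O-:7].CC(C)N(C)[C:5]#[N:2]>>CC(C)N(C)[c:5]1[o:7][n:4][c:8](Br)[n:2]1`. As drawn, from left to right, this step is a 1,3-dipolar cycloaddition of a nitrile oxide to a nitrile. The new bonds are C8-N2 and O7-C5: the bromine-bearing carbon C8 of one reactant bonds to the nitrile nitrogen N2 of the other, and the amine-bearing carbon C5 bonds to the oxide oxygen O7. On the left stands the nitrile oxide `Br[C:8]#[N+:4][O-:7]`. Its C8 carries the bromine and a triple bond to N4; N4 has the positive formal charge, and O7, singly bonded to N4, has the negative one. Beside it stands the nitrile `CC(C)N(C)[C:5]#[N:2]`, whose C5 is triple-bonded to N2. C5 also carries an amine nitrogen, and that nitrogen bears one methyl group and one isopropyl group. On the right stands `CC(C)N(C)[c:5]1[o:7][n:4][c:8](Br)[n:2]1`, an oxadiazole: a five-membered ring running C5, O7, N4, C8, N2 and back to C5. The two formal charges of the nitrile oxide are gone from it. C8-N4 and N2-C5, triple bonds on the left, are drawn as ring double bonds on the right. Both levels are run on one set of geometries, from B3LYP-D3(BJ)/def2-SVP; a reaction energy is the difference between the separate, relaxed molecules of the two sides; the energies are electronic, in the gas phase. At B3LYP-D3(BJ)/def2-SVP this step's reaction energy is -69.3 kcal/mol; at B3LYP-D3(BJ)/def2-TZVP it is -64.1 kcal/mol, a shift of +5.2 kcal/mol. Within the class, over 66 counted steps, the shift has a median of +5.7 kcal/mol, eight of ten from +4.7 kcal/mol to +6.2 kcal/mol; this step is among those counted and lies inside that span. On a further step of the class, add 5.7 kcal/mol to the value at B3LYP-D3(BJ)/def2-SVP, and the result estimates its reaction energy at B3LYP-D3(BJ)/def2-TZVP; the margin is 1.0 kcal/mol, that span's farthest reach from its median; it is the shift's spread that the margin measures: how near either level comes to the true value is another matter. On this step: -69.3 kcal/mol plus 5.7 kcal/mol gives -63.6 kcal/mol; at B3LYP-D3(BJ)/def2-TZVP the calculation gives -64.1 kcal/mol; 0.5 kcal/mol apart, inside the margin.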